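`C[C:9]#[CH:3].FC(F)[S:7][OH:6]>>C[C:9](=[CH2:3])[S@:7](C(F)F)=[O:6]`

`C[C:9]#[CH:3].C1CCC([S:7][OH:6])C1>>C[C:9](=[CH2:3])[S@:7](C1CCCC1)=[O:6]`

The pair shown is made of two reactions of a single class: each time, from left to right as drawn, a syn addition of a sulfenic acid to an alkyne over five centres, giving the vinyl sulfoxide.

One group is exchanged between the two reactions: the difluoromethyl member has a difluoromethyl group where the cyclopentyl member has a cyclopentyl group. In the cyclopentyl group, five carbon atoms form a ring. In each member, this group stands directly on S7, an atom whose bonds change, on the left-hand side and on the right-hand side alike. The left-hand side of each member holds two molecules. One is the alkyne, whose terminal carbon C3 carries a hydrogen and whose internal carbon C9 carries a methyl group. The other is the sulfenic acid, in which S7 is bonded to O6 and O6 to H6. The right-hand side of each member holds one molecule, the vinyl sulfoxide. The bond changes are the same in the difluoromethyl member and the cyclopentyl member. The right-hand side has two new bonds, C3-H6 and C9-S7, and O6-H6 is lost. C3-C9 is a triple bond on the left-hand side and a double bond on the right-hand side, which makes C3 a methylene end. The sulfur-oxygen bond is drawn single on the left-hand side and double on the right-hand side, where S7 is a stereocentre.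

Which member has the lower, that is the more negative, reaction energy is said only for differences above 1.0 kcal/mol; neither the level nor the medium changes: each number is a reaction energy at B3LYP-D3(BJ)/def2-SVP in the gas phase; right-hand side less left-hand side, taken between the separate, relaxed molecules of the two sides: that is either member's reaction energy; structures are not part of the comparison: reactants and products are those of B3LYP-D3(BJ)/def2-SVP, and so are the harmonic frequencies; the conditions behind a free energy are an ideal gas at 1 atm for each molecule, and 298.15 K; a product that is one molecule has less free motion than the two reactants had, and only the free energy counts that loss of entropy. Taken in electronic energy, the reaction energy is -22.9 kcal/mol in the difluoromethyl member's case and -27.5 kcal/mol in the cyclopentyl member's; the two differ by 4.6 kcal/mol, with the cyclopentyl member the lower. The difluoromethyl member's reaction energy in free energy amounts to -9.0 kcal/mol, the cyclopentyl member's to -13.9 kcal/mol: the cyclopentyl member is lower in reaction energy by 4.9 kcal/mol. The difference, the cyclopentyl member's reaction energy less the difluoromethyl member's, is what a formal exchange would cost or give: the cyclopentyl member's reaction forwards together with the difluoromethyl member's backwards. The step from electronic energy to free energy changes the reaction energy of the difluoromethyl member by +13.9 kcal/mol and that of the cyclopentyl member by +13.6 kcal/mol; the difference was -4.6 kcal/mol and becomes -4.9 kcal/mol: a change of 0.3 kcal/mol. From 200 reactions of this class 279 pairs were formed and counted: by size, reaction energies shift by 14.5 kcal/mol in the median and differences change by 0.4 kcal/mol; eight in ten differences change by no more than 0.7 kcal/mol; a lower member can be named in electronic energy in 191 pairs: in free energy the same member is lower in 178, the other in none, and the call is too close in 13; this pair was itself counted for the class. For a pair of the class that was not counted, take the difference as it stands in electronic energy and use that value in free energy: eight pairs out of ten stay within 0.7 kcal/mol; in 178 of the 191 ranked pairs the lower member stays the same; one reaction energy alone shifts by 14.5 kcal/mol in the median, at least double the 0.4 kcal/mol of a difference; agreement between the two settings is counted; the accuracy of the harmonic treatment is a separate matter. For this pair the rule is off by 0.3 kcal/mol, a miss within the 0.7 kcal/mol that covers eight pairs in ten; in electronic energy as in free energy, the lower reaction energy belongs to the cyclopentyl member.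

How often such an estimate holds was counted on some computed cases of the class; for further cases it may hold less often.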